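`[CH2:4]=[CH:3][CH:6]=[CH2:9].O=C1N(C2CC2)C(=O)[CH:8]=[CH:2]1`

Two bonds have to be made here: C4-C2 forms and C9-C8 forms, joining the ends of `[CH2:4]=[CH:3][CH:6]=[CH2:9]` to the ring alkene carbons of `O=C1N(C2CC2)C(=O)[CH:8]=[CH:2]1`. Nothing is cut outright. C4-C3 drops to a single bond, C6-C9 drops to a single bond and C2-C8 drops to a single bond, while C3-C6 rises to a double bond. The result is `O=C1N(C2CC2)C(=O)[C@H:8]2[CH2:9][CH:6]=[CH:3][CH2:4][C@@H:2]12`. At the saddle point the reacting atoms form a ring of six atoms, and the approach is exo.

How high is the barrier? A sceptic asks back: counted from where, and in which description? Before any figure is quoted, its convention has to be fixed: barriers are counted from the separated molecules; unless something else is named they are given in electronic energy, in the gas phase, at ωB97M-V/def2-TZVP//B3LYP-D3(BJ)/def2-SVP. On those terms the saddle point shows a barrier of 14.7 kcal/mol in electronic energy above the separated molecules at ωB97M-V/def2-TZVP//B3LYP-D3(BJ)/def2-SVP in the gas phase.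

What has to be known next is the starting point. What does the climb amount to when the count begins at another zero? For that the calculation finds a barrier of 17.4 kcal/mol in electronic energy above the complex of the two partners at ωB97M-V/def2-TZVP//B3LYP-D3(BJ)/def2-SVP in the gas phase. Both figures belong to one and the same saddle point.

The other thing to ask is what the figure owes to the description of the electrons. What do other levels give on the very same geometries? Set side by side, the barrier in electronic energy above the separated molecules in the gas phase, always with the saddle point and the minima on both sides as optimised at B3LYP-D3(BJ)/def2-SVP, comes to 8.2 kcal/mol at B3LYP-D3(BJ)/def2-SVP, 7.7 kcal/mol at B3LYP-D3(BJ)/6-31G(d), 10.6 kcal/mol at M06-2X/6-31G(d) and 14.7 kcal/mol at ωB97M-V/def2-TZVP. How does each stand against the level of the geometry itself? For one of them, in electronic energy in the gas phase, the change from B3LYP-D3(BJ)/def2-SVP to B3LYP-D3(BJ)/6-31G(d)//B3LYP-D3(BJ)/def2-SVP moves the barrier, counted from the separated molecules, by 0.5 kcal/mol, which counts as about the same. For the other functional, in electronic energy in the gas phase, the change from B3LYP-D3(BJ)/def2-SVP to M06-2X/6-31G(d)//B3LYP-D3(BJ)/def2-SVP raises the barrier, counted from the separated molecules, by 2.4 kcal/mol.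

One question remains: how far apart do the two zeros lie at the level of the geometry? In the optimised structures, counted from the complex of the two partners the barrier in electronic energy at B3LYP-D3(BJ)/def2-SVP in the gas phase is 3.9 kcal/mol higher than counted from the separated molecules. Keep basis-set superposition in mind: with a double-zeta basis, partners that sit close use each other's basis functions, so the complex and the saddle point both come out a few kcal/mol too low relative to the separated molecules.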